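On the left stand two small molecules with their reacting atoms in plain view: `[BH3-:4][NH3+:5].COC[C:8](c1ccccc1)=[O:2]>>[BH2:4][NH2:5].COC[C@@H:8](c1ccccc1)[OH:2]`. The step drawn here, read from left to right, is a transfer of two hydrogens from an amine borane to a carbonyl group. In the amine borane, B4 and N5 are joined to each other, and each carries three hydrogens and no carbon group. As drawn, B4 has a formal negative charge and N5 a formal positive charge, and the molecule as a whole is neutral. Of the six hydrogens, H4 sits on B4 and H5 sits on N5; the other four stay in place, two on each atom. The second molecule is a ketone. Its carbonyl carbon C8 holds a phenyl ring on one side and, on the other, a methylene group that carries a methoxy group. C8 is double-bonded to O2, and O2 bears no hydrogen. The phenyl ring and the methoxy group have no part in any bond that changes. Four bonds to hydrogen are involved, in two pairs. H4 moves from boron to carbon: the B4-H4 bond breaks and the H4-C8 bond forms. H5 moves from nitrogen to oxygen: the H5-N5 bond breaks and the H5-O2 bond forms. The C8-O2 bond drops to a single bond. On the right, the ketone has become a secondary alcohol, and C8 is now a stereocentre, drawn with one configuration. The boron partner is drawn with no formal charges: B4 and N5, still bonded, now bear two hydrogens each. Gas phase, electronic energies, barriers from the complex of the two partners; the geometries come from B3LYP-D3(BJ)/def2-SVP. The two molecules first bind to a complex that lies 12.2 kcal/mol below them at B3LYP-D3(BJ)/def2-SVP; from the separated molecules the saddle point stands at 1.5 kcal/mol: the barriers here count from the complex, where the climb starts. Keep basis-set superposition in mind: with a double-zeta basis, partners that sit close use each other's basis functions, so the complex and the saddle point both come out a few kcal/mol too low relative to the separated molecules. +1.7 kcal/mol: by so much this step's barrier moves from B3LYP-D3(BJ)/def2-SVP, 13.7 kcal/mol, to B3LYP-D3(BJ)/def2-TZVP, 15.4 kcal/mol. Of its class 155 steps are computed alike: for them that move has a median of +1.4 kcal/mol, and eight of ten lie between +0.7 kcal/mol and +1.9 kcal/mol: this step lies inside that span. For a next step of this class computed alike: add the class's median to the barrier at B3LYP-D3(BJ)/def2-SVP and allow for 0.7 kcal/mol: in eight of ten or more of these steps the sum lay that near the barrier at B3LYP-D3(BJ)/def2-TZVP. For this step too the sum came within the allowance: 15.1 kcal/mol, 0.3 kcal/mol from its barrier at B3LYP-D3(BJ)/def2-TZVP; without the median added the miss is 1.7 kcal/mol; this step is one of the 155 steps counted.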